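Which bonds change in the step `C[C:9](=[O:4])[C:8](c1ccccn1)=[C:2]=[O:5].C1C[C:3](=[O:1])C1>>C[C:9]1=[C:8](c2ccccn2)[C:2](=[O:5])[O:1][C:3]2(CCC2)[O:4]1`, and what barrier does the calculation give for it?

Begin with the groups on the reacting atoms. C2 is the central carbon of a ketene, joined by double bonds to O5 and to C8. C8 carries two substituents: a pyridine ring, attached through the ring carbon next to its nitrogen, and an acetyl group whose carbonyl carbon is C9. C9 holds O4 by a double bond and also bears a methyl group. Read along the chain, O4, C9, C8 and C2 are a run of four atoms with a double bond, a single bond and a double bond in turn. The other partner is cyclobutanone: C3 is its carbonyl carbon, a member of a four-membered ring, and O1 is its carbonyl oxygen.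

The product shows where the ends of the chain go. O4-C3 forms at one end of the chain and C2-O1 forms at the other, so the carbonyl group of the cyclobutanone bridges the two ends. The drawn product has a six-membered ring with two oxygen atoms, and this ring shares one carbon with the four-membered ring. That shared carbon is C3, which bears O1 and O4 in the product. Within the chain, O4-C9 drops to a single bond, C8-C2 drops to a single bond, and C9-C8 rises to a double bond. C3-O1 drops to a single bond as well. The methyl group stays on C9, the pyridine ring stays on C8, and O5 stands on C2 as a carbonyl oxygen in the product. All these changes belong to one step, and what remains is its height.

Energies are electronic, at B3LYP-D3(BJ)/def2-SVP; the barrier is counted from the complex of the two partners; each number in a solvent rests on single points at the gas-phase geometries and is set against the gas phase; 0.5 kcal/mol or less counts as about the same. For this step the calculation finds a barrier of 9.6 kcal/mol in the gas phase. The conductor-like model raises the barrier by 1.0 kcal/mol in acetonitrile and raises it by 0.6 kcal/mol in toluene. SMD raises the barrier by 0.6 kcal/mol in acetonitrile and lowers it by 0.1 kcal/mol in toluene: the second counts as about the same as in the gas phase. For toluene SMD leaves the barrier 0.7 kcal/mol below the conductor-like model's, the larger of the two gaps between the models. The charges are IAO charges. The labelled atoms are, as drawn, O4 and C9 of the acetyl group, C8 and C2 of the ketene with O5 on C2, and C3 and O1 of the cyclobutanone carbonyl; at them O4-C3 and C2-O1 form, O4-C9, C8-C2 and C3-O1 each drops to a single bond, and C9-C8 rises to a double bond. Signs aside, the labelled atoms bear about as much charge at the transition state as at the reactant end of the path. Take 100 steps computed alike whose labelled atoms bear about as much charge, signs aside, at the transition state: acetonitrile in the conductor-like model lowers the barrier in 47 of them, leaves it about the same in 35 and raises it in 18; this step is among the 18 with the higher barrier; in SMD acetonitrile raises this step's barrier.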